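Groups on the reacting atoms, straight from the drawing: `C[C:7](=O)[C@@:1]1(C)[CH:8]=[CH:6][CH:3]=[CH:9]1>>C[C:7](=O)[C@@H:8]1[C:1](C)=[CH:9][CH:3]=[CH:6]1`. On the left, C1 is the saturated ring carbon and carries two groups, a methyl group and the acetyl group, whose carbonyl carbon is C7. Beside C1 stand C8 and C9, each with one hydrogen and each at one end of a ring double bond: C8 is double-bonded to C6, and C9 to C3. On the right, the methyl group is still on C1, the acetyl group stands on C8, and C8 keeps its hydrogen, so C8 is now the saturated ring carbon. Both sides hold a five-membered ring with two double bonds.

As drawn, C7-C8 forms and C7-C1 breaks. Around the ring, C1-C9 rises to a double bond and C6-C3 rises to a double bond, while C8-C6 drops to a single bond and C3-C9 drops to a single bond. The step drawn here, read from left to right, is a [1,5]-sigmatropic shift of an acyl group around a cyclopentadiene ring.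

Two things are open. How high is the saddle point between these structures, and how far apart in energy do the two sides lie? And how far does each answer differ from one level to the next?

The saddle point and the minima on both sides were optimised at B3LYP-D3(BJ)/def2-SVP in the gas phase; every other level here is a single point on those geometries. Convention for these notes: unless something else is named, an energy here is an electronic energy at B3LYP-D3(BJ)/def2-SVP in the gas phase, and a barrier is counted from the reactant at its lowest located minimum. The saddle point comes out with a 19.1 kcal/mol barrier in electronic energy above the reactant at its lowest located minimum at B3LYP-D3(BJ)/def2-SVP in the gas phase. For the overall step, the calculation has a reaction energy in electronic energy between the separate, relaxed molecules of the two sides at B3LYP-D3(BJ)/def2-SVP in the gas phase that comes to -2.8 kcal/mol.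

Next, a change of basis set alone: B3LYP-D3(BJ)/def2-TZVP. This single point yields a 19.4 kcal/mol barrier in electronic energy above the reactant at its lowest located minimum at B3LYP-D3(BJ)/def2-TZVP//B3LYP-D3(BJ)/def2-SVP in the gas phase. For the overall step it has a reaction energy in electronic energy between the separate, relaxed molecules of the two sides at B3LYP-D3(BJ)/def2-TZVP//B3LYP-D3(BJ)/def2-SVP in the gas phase that comes to -3.0 kcal/mol. Set against B3LYP-D3(BJ)/def2-SVP, B3LYP-D3(BJ)/def2-TZVP//B3LYP-D3(BJ)/def2-SVP moves the barrier, counted from the reactant at its lowest located minimum, by 0.3 kcal/mol, which counts as about the same, both in electronic energy in the gas phase.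

Now a different functional on that basis set: ωB97M-V/def2-TZVP. Here the saddle point comes out with a 21.9 kcal/mol barrier in electronic energy above the reactant at its lowest located minimum at ωB97M-V/def2-TZVP//B3LYP-D3(BJ)/def2-SVP in the gas phase. The overall step carries a reaction energy in electronic energy between the separate, relaxed molecules of the two sides at ωB97M-V/def2-TZVP//B3LYP-D3(BJ)/def2-SVP in the gas phase that comes to -2.3 kcal/mol. Set against B3LYP-D3(BJ)/def2-SVP, ωB97M-V/def2-TZVP//B3LYP-D3(BJ)/def2-SVP raises the barrier, counted from the reactant at its lowest located minimum, by 2.8 kcal/mol, both in electronic energy in the gas phase.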